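Look at what sits at the reacting atoms in `N#CC[C:8]#[N+:6][S-:4].FC(F)(F)/[N:3]=[CH:5]/c1ccccc1>>N#CC[C:8]1=[N:6][S:4][C@H:5](c2ccccc2)[N:3]1C(F)(F)F`: C8 carries a methylene group that bears a cyano group, N3 carries a trifluoromethyl group, and C5 carries a phenyl group and one hydrogen. As drawn, from left to right, this step is a 1,3-dipolar cycloaddition of a nitrile sulfide to an imine.

What is each molecule on the left? The nitrile sulfide `N#CC[C:8]#[N+:6][S-:4]` is an open chain, with C8 triply bonded to N6 and S4 bonded to N6 at the chain's end. N6 bears a formal positive charge and S4 a formal negative one. The imine `FC(F)(F)/[N:3]=[CH:5]/c1ccccc1` has N3 doubly bonded to C5 and carries no formal charge. And the right side? You get one molecule, `N#CCC1=NS[C@H](c2ccccc2)N1C(F)(F)F`, with a five-membered ring, and it carries no formal charge at all.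

Which bonds are new? Two: C8-N3 forms, and S4-C5 forms. Which bonds are gone? Neither molecule loses a connection between two atoms. What changes in the others? C8-N6 drops to a double bond, and N3-C5 drops to a single bond.

What do you now find at each reacting atom? C8 is a ring carbon with three neighbours: N6, N3 and the methylene carbon. N3 has three neighbours as well: C8, C5 and the carbon of the trifluoromethyl group. C5 has four different neighbours: S4, N3, the phenyl group and the hydrogen, and the product is drawn with one configuration at that centre. S4 stands in the ring between N6 and C5.

All energies are electronic energies in the gas phase; by reaction energy is meant the difference between the separate, relaxed molecules of the two sides; only the level of the energy changes: the geometries are those of B3LYP-D3(BJ)/def2-SVP. This step's reaction energy reads -41.1 kcal/mol at B3LYP-D3(BJ)/def2-SVP and -46.6 kcal/mol at ωB97M-V/def2-TZVP; the shift is -5.5 kcal/mol. Over 69 counted steps of this class, the median shift is -5.4 kcal/mol, with eight of ten between -6.8 kcal/mol and -4.4 kcal/mol; among those counted, this step lies inside that span. With a further step of this class in hand, take 5.4 kcal/mol off the value at B3LYP-D3(BJ)/def2-SVP, and the result estimates its reaction energy at ωB97M-V/def2-TZVP, usually to within 1.4 kcal/mol, that span's farthest reach from its median; what the margin covers is the shift's spread among the counted steps, not the error of either level. On this step: -41.1 kcal/mol less 5.4 kcal/mol gives -46.5 kcal/mol, against -46.6 kcal/mol at ωB97M-V/def2-TZVP; 0.1 kcal/mol apart, inside the margin.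

How often such an estimate holds was counted on some computed cases of the class; for further cases it may hold less often.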